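`CC(C)C[C-:6]([CH:3]=[CH2:7])[N+:8](C)=[CH2:9]`

An isobutyl group and a vinyl group sit on the carbon C6 of the reactant, and a methyl group and a methylene end sit on the nitrogen N8: `CC(C)C[C-:6]([CH:3]=[CH2:7])[N+:8](C)=[CH2:9]>>CC(C)C[C:6]1=[CH:3][CH2:7][CH2:9][N:8]1C`. As drawn, from left to right, this step is a 1,5-electrocyclisation of a C-vinyl azomethine ylide.

In the reactant `[CH2:7]=[CH:3][C-:6](CC(C)C)[N+:8](=[CH2:9])C`, C6 carries the formal negative charge and has three neighbours: the methylene carbon of the isobutyl group, C3 and N8. C3 bears one hydrogen and is double-bonded to C7, a terminal carbon with two hydrogens. N8 carries the formal positive charge. It bears the methyl group, is singly bonded to C6 and is double-bonded to C9, a second terminal carbon with two hydrogens. The five atoms C7, C3, C6, N8 and C9 make up an open chain with a methylene carbon at each end. The isobutyl group and the methyl group stand outside this chain, and no bond within either of them changes.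

The two ends of the chain meet: C9-C7 forms, and this new bond closes a ring. C6-C3 rises to a double bond. C3-C7 drops to a single bond, and N8-C9 drops to a single bond. No hydrogen changes its carbon, and reactant and product are isomers. The product `CC(C)C[C:6]1=[CH:3][CH2:7][CH2:9][N:8]1C` has a five-membered ring of four carbons and one nitrogen, with C7 and C9 as adjacent methylene carbons. In it C6 bears the isobutyl group and N8 the methyl group, and neither atom carries a formal charge.

On geometries from B3LYP-D3(BJ)/def2-SVP throughout: electronic energies in the gas phase, with barriers from the reactant at its lowest located minimum. The barrier of this step: 11.5 kcal/mol at B3LYP/def2-SVP; 11.7 kcal/mol at B3LYP-D3(BJ)/def2-SVP; the move, +0.2 kcal/mol. Over 93 steps of the class, computed alike, that change has a median of -0.5 kcal/mol; its middle eight tenths run from -1.0 kcal/mol to +0.1 kcal/mol: this step lies over the upper end of that span. A small median move, -0.5 kcal/mol: what counts on a next step of this class computed alike is the allowance, 0.6 kcal/mol around the barrier at B3LYP/def2-SVP with the median added: it held in eight of ten or more of these steps. For this step the sum is 11.0 kcal/mol and the barrier at B3LYP-D3(BJ)/def2-SVP 11.7 kcal/mol: 0.7 kcal/mol apart, outside the allowance; taken as it is, the barrier at B3LYP/def2-SVP misses that at B3LYP-D3(BJ)/def2-SVP by 0.2 kcal/mol; this step is one of the 93 steps counted.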